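How high is the barrier for this amide to turn about its carbonyl bond? Begin with the drawing.

`C1C[C@H:2]([N:3]([CH2:5]1)[C:1](=[O:6])[CH2:4]CN)c1sc(c(C(=O)Nc2nccs2)c1)C`

Find the moving bond, C1-N3, and look at what each end carries. C1 holds the oxygen O6 and the methylene C4, which starts a short chain ending in an amine. N3 sits in a pyrrolidine ring and is bonded to C2 and C5. C2 carries a thiophene ring, and that ring bears a methyl group and an amide leading to a thiazole ring, while C5 is a plain ring methylene. The motion is a rotation about the bond from carbon to nitrogen in a tertiary amide. Keep your eye on the atoms around that bond, O6 and C4 at one end, C2 and C5 at the other. Behind the energies and geometries stands a neural network potential named OrbMol v2.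

Holding the drawing, the kind of step and a note on the starting form, and no number, the forecaster began with the lone pair on N3, which delocalised into the carbonyl and gave C1-N3 partial double-bond character, so the barrier mainly reflected the resonance lost on twisting. A pyrrolidine nitrogen seemed a good donor, worth a slightly higher barrier than an open dialkyl amide, and the bare gas phase offered nothing to favour the more polar planar form. Crowding from the thienyl group on C2 strained the planar form and pulled the estimate down somewhat, but the starting rotamer put C2 beside the small O6 and C5 beside C4, a comfortable arrangement that left less strain to release on twisting. The forecaster also weighed the terminal amine of the flexible chain, which could reach O6 in the planar form or the pyramidal N3 at the saddle, and judged that these contacts roughly cancelled. At the saddle the forecaster pictured N3 turning pyramidal and C1-N3 becoming essentially a single bond, and then committed to a figure for the barrier and a length for that bond.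

Gas-phase electronic energy is meant, measured from the starting minimum. The answer to the question is a climb of 13.8 kcal/mol to the saddle point. The path was traced from one initial conformer. On the barrier the forecaster named 16.5 kcal/mol, which is 2.7 kcal/mol too high.

Now compare the ends of the path. The end lies at 0.5 kcal/mol against the start, which counts as level. C2 and C5 trade places: C2 is on the side of O6 before the turn, C5 after the turn. The torsions trace that exchange step by step. The torsion O6-C1-N3-C5 moves from about 165° before the turn to 60° in the transition state and to about -5° after the turn. Before the turn the torsion angle O6-C1-N3-C2 is about 0°, at the transition state -56°, after the turn about -175°.

Turn next to the bonds at the carbonyl carbon. C1-N3 passes from 1.36 Å through 1.45 Å at the transition state to 1.37 Å. The forecast of 1.44 Å for the axis at the transition state proved 0.01 Å too short. C1-O6 moves from 1.22 Å before the turn to 1.20 Å in the transition structure and to 1.22 Å after the turn. C1-C4 reads 1.50 Å in the transition structure, against 1.52 Å before the turn and 1.52 Å after the turn. C1-C4 turns as well on the way. The total of the bond angles around N3 reads about 330° in the transition structure, against 358° before the turn and 359° after the turn. At the saddle point C2 and C5 straddle the carbonyl plane and lean toward O6.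

Last comes the pedigree of the calculation. OrbMol v2 was trained to match ωB97M-V with def2-TZVPD. The route itself deserves a final word. Just one of the two paths over the top was calculated.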